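Look first at what stays the same on both sides of this step: `CCCN(CCC)[C@H]1CCn2c(ccc2[C:6](C(F)(F)F)=[O:5])C1.[IrH+:4]<-1<-2<-3<-4<-5([N:1](CC[NH2:3]5)S(C)(=O)=O)<-[c-]5([c]4(C)[c]3(C)[c]1([c]25C)C)C>>CCCN(CCC)[C@H]1CCn2c(ccc2[C@H:6](C(F)(F)F)[OH:5])C1.[Ir+:4]<-1<-2<-3<-45(<-[c]6(C)[c-]1([c]2(C)[c]3([c]46C)C)C)[NH:3]CC[N:1]5S(=O)(=O)C`. The propyl groups stay on their amine nitrogen, the pyrrole stays fused to its saturated ring, the trifluoromethyl group stays on C6, and the sulfonyl group stays on N1. The ring carbon bearing the amine also keeps its configuration throughout, while the drawing gives C6 a defined configuration in the final form.

You asked how tall the barrier is here. The neural network potential OrbMol v2 yielded both energies and geometries. Read the drawing with the metal first. An arrow marks a ligand atom that lends electrons to the metal, and arrows from neighbouring carbons stand for one side-on hold. At the start Ir4 holds pentamethylcyclopentadienyl and a mesylated ethylenediamine, and the charges drawn on the metal and on its ring cancel, and the complex is neutral. The two drawn molecules make up a single complex at the start and at the end. The drawing shows a transfer of two hydrogens, one from iridium and one from nitrogen, to a carbonyl group. By the drawing, C6-H4 and O5-H3 form, and Ir4-H4 and N3-H3 break. The aromatic ring on C6 points away from the ring ligand of Ir4, and the opposite arrangement was not computed.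

The forecaster had the structures, the type of step, the method and a remark on the start, and no number. The forecaster reasoned that the methylated ring enriched the metal and made H4 a good hydride donor, while the mesyl group drew density from N1 and made the N3-H3 proton more acidic. It took the start for a well-organised hydrogen-bonded pair, with that attraction already banked before the climb began. It judged that the trifluoromethyl group made C6 strongly electrophilic, which argued for an easy climb and an early saddle point, although the pyrrole nitrogen donated into the carbonyl and that donation had to be given up. It saw no clash between the partners in this arrangement, allowed for some attraction between them, and settled on a modest barrier. It pictured a concerted but uneven transfer, with the hydride moving first, O5 taking H3 late, Ir4-H4 only modestly stretched and C6-H4 still long at the saddle point. On the energy change, it counted the fluorinated alcohol and a new hydroxyl contact with the basic N3 in favour, and the electron-poor metal and the lost pyrrole donation against. It committed to a mildly downhill step.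

Now for the calculation, starting with the hydride. At the outset Ir4-H4 is 1.59 Å, at the top 1.96 Å. C6-H4 is 1.21 Å at the top and 1.10 Å at the finish. At the transition state the hydride lies nearer to carbon than to the metal but still bridges both, and the proton is on the move. At the top the angle Ir4-H4-C6 comes to 150°. Turn next to the other hydrogen. N3-H3 goes from 1.02 Å at the outset to 1.18 Å at the top, and at the finish O5-H3 stands at 0.98 Å. No length is given for O5-H3 at the saddle, where the method is less certain. O5-C6 is 1.22 Å at the outset, 1.33 Å at the top and 1.41 Å at the finish. Ir4-N3 runs from 2.14 Å through 2.09 Å at the top to 2.00 Å, and Ir4-N1 is 2.13 Å at the outset, 2.09 Å at the top and 2.01 Å at the finish. Here the forecast meets its first test. On C6-H4 at the saddle point the forecaster said 1.55 Å, which is 0.34 Å too long, and for Ir4-H4 in the transition state the forecast stood at 1.73 Å, 0.23 Å too short.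

OrbMol v2 imitates ωB97M-V/def2-TZVPD, and a small network trained at this level on similar steps corrected its electronic energies. Zero-point energy is missing from the electronic energies, while a hydrogen moves in this step. Barriers count from the starting form, as gas-phase electronic energy. Your answer is a 25.0 kcal/mol barrier. A single arrangement and conformer of the partners was followed, and a lower one is not ruled out. On the barrier the forecaster offered 9.0 kcal/mol, which is 16.0 kcal/mol too low. Counted from the start, the final form is 2.0 kcal/mol higher, and the guess of -5.0 kcal/mol for end minus start lay 7.0 kcal/mol too low.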